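The forecaster had the drawn structures, the bonds that change, the level and the medium to go on. It could see no number from the calculation. The reaction in front of it was `COC(=O)[c:3]1c(=O)o[cH:2][cH:5][cH:8]1.CCS[CH:4]=[CH2:1]>>CCS[C@@H:4]1[C@@H:2]2OC(=O)[C@@:3](C(=O)OC)([CH:8]=[CH:5]2)[CH2:1]1`.

The step drawn here, read from left to right, is a Diels-Alder reaction of a 2-pyrone with an alkene. Partner A is `COC(=O)[c:3]1[cH:8][cH:5][cH:2]oc1=O`, which bears C2, C3, C5 and C8, and partner B is `[CH2:1]=[CH:4]SCC`, which bears C1 and C4. Partner A is a ring of six atoms with an ester group on C3. C3 is bonded to the ring carbonyl, and the ring oxygen joins that carbonyl to C2. Partner B has a sulfur atom on C4, with an ethyl group on the sulfur, and C1 is its methylene end. Reading across the arrow, C3-C1 and C2-C4 are the new bonds, and C8-C5 rises to a double bond in the product, while C1-C4, C3-C8 and C5-C2 drop to single bonds.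

The forecaster reasoned that the ring carbonyl and the ester group should pull density out of partner A. It reasoned that the sulfur on C4 should push density onto C1, and it mistook C3 for the most electrophilic end of the ring unit, which in this pyrone is C2. It wrongly thought the oxygen on C2 would leave that end comparatively electron-rich, when C2 is in fact the electron-poor end. The forecaster expected C3-C1 to be well advanced at the transition state. It expected C2-C4 to trail and stay long, since, by its mistaken ranking of C2 and C3, that bond joins the two less reactive ends. The forecaster reasoned that the polar match it assumed should hold the barrier down, while the entropy cost and the twisting of the ester carbon should push it up. The forecaster pictured partly developed bonds and a ring still unclosed, and it expected a central transition state.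

Now the calculation, beginning with the energies: energies are given in free energy (harmonic, 1 atm) at ωB97M-V/def2-TZVP//B3LYP-D3(BJ)/def2-SVP in the gas phase, unless something else is named, and a barrier is counted from the complex of the two partners. Across the step as a whole, the calculation gives a -13.7 kcal/mol reaction energy in free energy (harmonic, 1 atm) between the minima at the two ends of the path at ωB97M-V/def2-TZVP//B3LYP-D3(BJ)/def2-SVP in the gas phase. The climb comes out as a barrier in free energy (harmonic, 1 atm) above the complex of the two partners at ωB97M-V/def2-TZVP//B3LYP-D3(BJ)/def2-SVP in the gas phase that comes to 32.7 kcal/mol. The blind forecast of 22.0 kcal/mol for the barrier in free energy (harmonic, 1 atm) above the complex of the two partners at ωB97M-V/def2-TZVP//B3LYP-D3(BJ)/def2-SVP in the gas phase was 10.7 kcal/mol too low.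

Next, the geometry of the saddle point, which has a single imaginary frequency of 519i cm-1. The path runs in one stage. The optimised structure has C3-C1 measuring 2.19 Å at the transition state. The forecast of 2.05 Å for C3-C1 was 0.14 Å too short, which counts as a hit. The second new bond shows C2-C4 measuring 2.15 Å. The forecast of 2.60 Å for C2-C4 was 0.45 Å too long. The product has C3-C1 measuring 1.57 Å at the product end of the path and C2-C4 measuring 1.55 Å. Along the imaginary mode itself, C3-C1 makes up 37% of the stretching of the two forming bonds in the imaginary mode, and C2-C4 makes up 63% of the stretching of the two forming bonds in the imaginary mode.

Turning to the frontier orbitals, the calculation places the HOMO of partner B at -5.8 eV at B3LYP-D3(BJ)/def2-SVP and the LUMO of partner A at -2.5 eV at B3LYP-D3(BJ)/def2-SVP. The other pair consists of the HOMO of partner A at -6.9 eV at B3LYP-D3(BJ)/def2-SVP and the LUMO of partner B at 0.2 eV at B3LYP-D3(BJ)/def2-SVP. The gap from the HOMO of partner B to the LUMO of partner A at B3LYP-D3(BJ)/def2-SVP, 3.4 eV, is smaller than the gap from the HOMO of partner A to the LUMO of partner B at B3LYP-D3(BJ)/def2-SVP, 7.2 eV.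

What remains is how far the bonds have come, and for that the bond orders are of Wiberg's kind, in the IAO basis and the charges are IAO charges, at B3LYP-D3(BJ)/def2-SVP. Partner A has taken up 0.09 e of charge at the transition state, and partner B has given up 0.09 e of charge at the transition state. Inside the ring of partner A the computed structure has a bond order of 1.54 for C8-C5 at the transition state, a bond order of 1.27 for C3-C8 and a bond order of 1.31 for C5-C2. The alkene of partner B shows a bond order of 1.41 for C1-C4. The new bonds carry a bond order of 0.40 for C3-C1 and a bond order of 0.42 for C2-C4. C3-C1 has made 42% of its change in bond order, and C2-C4 has made 43% of its change in bond order. The pair gives a synchronicity of 0.99 at the transition state, and at the transition state, C2-C4 and C3-C1 are about equally far along. The two forming bonds have made 43% of their change in bond order on average at the transition state. Where on the path does the saddle point stand? The blind forecast that the transition state would be central holds: this is a central transition state.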